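In `C[C:1]([O:6][CH2:3][C:9](C(F)F)=[CH2:5])=[S:8]>>C[C:1](=[O:6])[S:8][CH2:5][C:9](C(F)F)=[CH2:3]` the bond to be made is S8-C5 and the bond to be broken is O6-C3. As drawn, from left to right, this step is a [3,3] rearrangement of an O-allylic thiono compound to the S-allylic thiolo compound, drawn as one step. The reactant, `[CH2:5]=[C:9]([CH2:3][O:6][C:1](C)=[S:8])C(F)F`, has a thiocarbonyl carbon C1 that carries a methyl group, a double bond to S8 and a single bond to O6. O6 is joined in turn to the methylene carbon C3, and C3 to C9. C9 bears a difluoromethyl group and a double bond to the terminal methylene carbon C5. S8 and C5 are the two ends of this chain. The product is `[CH2:3]=[C:9]([CH2:5][S:8][C:1](C)=[O:6])C(F)F`, with a carbonyl carbon at C1 and a methylene carbon C5 on sulfur. C1-O6 rises to a double bond, and S8-C1 drops to a single bond. On the carbon side, C3-C9 rises to a double bond and C9-C5 drops to a single bond, and C3 is the terminal methylene carbon of the product. At the saddle point the reacting atoms form a ring of six atoms, in the chair shape. Nothing was optimised in a solvent model: the gas-phase geometries are kept, and the energy in such a model is computed on them as they are; as its zero a barrier has the reactant at its lowest located minimum; the barriers told here are electronic energies, all at B3LYP-D3(BJ)/def2-SVP. This step has a barrier of 28.9 kcal/mol in the gas phase and one of 27.9 kcal/mol in a conductor-like polarizable continuum model of toluene: a change of -1.0 kcal/mol. With 367 steps of this class counted, the shift of the barrier has -0.9 kcal/mol as its median and -1.3 kcal/mol to -0.3 kcal/mol as the span of eight in ten; this step, itself counted, lies within that span. Where a further step of this class comes in, the barrier in the gas phase less 0.9 kcal/mol serves as the estimate of the one in the conductor-like model of toluene; that estimate has a margin of 0.6 kcal/mol, the farthest that the span runs from its median; the margin speaks of the shift alone and leaves open whether the continuum model is right; more than half of the median shift is margin here (0.6 kcal/mol of 0.9 kcal/mol): the direction carries to a further step, the size much less so. Taking this step as the case, 28.9 kcal/mol less 0.9 kcal/mol is 28.0 kcal/mol, beside 27.9 kcal/mol computed in the conductor-like model of toluene; the two lie 0.1 kcal/mol apart, inside the margin; with nothing taken off the gap would be 1.0 kcal/mol.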